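Which bonds change in the step `CCC[CH2:4][C:6][O:9]C>>CCC/[CH:4]=[CH:6]/[O:9]C`, and what margin belongs on a further step of the same class? On the reactant side, C6 has two neighbours: O9, which carries a methyl group, and C4. C4 is a methylene carbon that carries H4, a second hydrogen and a propyl chain. The step drawn here, read from left to right, is a 1,2-shift of hydrogen in a singlet carbene. The reactant is therefore a carbene with a methoxy group and a butyl chain on C6, and C6 bears no hydrogen. The product is an enol ether, a pentene chain with the methoxy group at its end. In it, C6 carries the former H4, O9 and C4, while C4 carries the propyl chain and one hydrogen. The new bond on the product side is H4-C6, which forms at the carbene carbon. The bond that is gone is H4-C4, which breaks at the methylene carbon. C4-C6 rises to a double bond. Each reaction energy is taken between the reactant and the product, each at its lowest located minimum; both levels are run on one set of geometries, from B3LYP-D3(BJ)/def2-SVP; all energies are electronic energies in the gas phase. This step's reaction energy reads -49.4 kcal/mol at M06-2X/def2-TZVP and -46.9 kcal/mol at ωB97M-V/def2-TZVP: the reaction energy shifts by +2.5 kcal/mol. For this class (117 counted steps), the median shift is +2.5 kcal/mol, with eight of ten between +1.8 kcal/mol and +3.1 kcal/mol; among those counted, this step lies inside that span. For a further step of this class, the reaction energy at ωB97M-V/def2-TZVP is estimated as the one at M06-2X/def2-TZVP plus 2.5 kcal/mol; the margin is 0.7 kcal/mol (how far the span above reaches from its median); what the margin covers is the shift's spread among the counted steps, not the error of either level. Worked on this step, -49.4 kcal/mol plus 2.5 kcal/mol makes -46.9 kcal/mol: the value at ωB97M-V/def2-TZVP, to the tenth.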